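Student: When these two molecules join into a ring, what happens to the bonds along the way, and how high is the hill?

Let us start at the reactant end, where both molecules are still whole. One is `C[C:5]#[N+:2][CH2-:7]`. It has a carbon C5 that carries a methyl group and is triply bonded to the positively charged nitrogen N2, and N2 holds the negatively charged methylene carbon C7. The other is `CO/[CH:1]=[CH:4]/C=O`. Here C1 carries the methoxy group, C4 carries the aldehyde group, and the two are joined by a double bond. The product is `CO[C@@H:1]1[CH2:7][N:2]=[C:5](C)[C@H:4]1C=O`, a five-membered ring made of C1, C7, N2, C5 and C4.

Reading the drawings side by side tells us what must happen. C5-C4 forms, and C7-C1 forms, and these two new bonds close the ring. C4-C1 drops to a single bond, and C5-N2 drops from a triple to a double bond. The methoxy and aldehyde groups stay where they were, now as substituents on neighbouring ring carbons.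

That leaves the questions which the drawings cannot settle. Where on the path does the transition state lie? Do the bonds change in one go or in separate stages? How high is the barrier? To talk about such things we need some conventions: charges are IAO charges and bond orders are Wiberg bond orders in the IAO basis, and what follows is electronic energy at B3LYP-D3(BJ)/def2-SVP in the gas phase wherever nothing else is named, with each barrier counted from the complex of the two partners.

Now walk along the path. Look at the two gaps that have to close, from C5 to C4 and from C7 to C1. Near the start, at 3% of the stretch of the path in which the bonds change the electronic energy at B3LYP-D3(BJ)/def2-SVP in the gas phase is 3.2 kcal/mol above the complex of the two partners, with C5-C4 at 2.80 Å (bond order 0.04), C7-C1 at 2.95 Å (0.08).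

Next, look for the top of the hill. In the calculation, the transition state comes at 39% of the stretch of the path in which the bonds change, and judged by how far the bond changes have come, the transition state is early. In it, the aldehyde's carbonyl group is s-trans to the reacting C4-C1 double bond. The height of that top comes out as a 6.4 kcal/mol barrier in electronic energy above the complex of the two partners at B3LYP-D3(BJ)/def2-SVP in the gas phase. On the same geometries, the second method yields a 6.8 kcal/mol barrier in electronic energy above the complex of the two partners at ωB97M-V/def2-TZVP//B3LYP-D3(BJ)/def2-SVP in the gas phase.

Beyond the top, keep your eye on each new bond in turn and ask where it passes its midpoint. For one of them, C7-C1 reaches half of its change at 52% of the stretch of the path in which the bonds change. For the other, C5-C4 reaches half of its change at 66% of that stretch. As for the number of stages, along the path the bonds change in one stage.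

Last, go to the product end and look once again at the same two carbon-carbon contacts, which by now are ring bonds in the drawing. There, at 99% of the stretch of the path in which the bonds change the electronic energy at B3LYP-D3(BJ)/def2-SVP in the gas phase is 44.3 kcal/mol below the complex of the two partners, with C5-C4 at 1.72 Å (bond order 0.85), C7-C1 at 1.60 Å (0.94).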